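How high is the barrier for this copper step? Here is the step, as drawn: `O=C(c1cc2n(ccc[c:4]2[Br:1])c1)[NH:2][C@H]1CN2CCC1CC2.[Cu:5]<-1([N:6]2CCCC2=[O:3])<-[n]2ccccc2-c2[n]1cccc2>>[Cu:5]<-1([c:4]2cccn3cc(C(=O)[NH:2][C@H]4CN5CCC4CC5)cc32)([N:6]2C(CCC2)=[O:3])(<-[n]2c(cccc2)-c2[n]1cccc2)[Br:1]`. The step is the cleavage of an aryl-halogen bond at a neutral copper complex, an oxidative addition. The aryl halide is an indolizine with Br1 on C4 of its six-membered ring, and its five-membered ring carries an amide whose nitrogen bears H2 and a quinuclidine. The origin of both energies and geometries is OrbMol v2 (a neural network potential). At the start Cu5 bears bipyridine and a deprotonated pyrrolidinone. That pyrrolidinone is a five-membered lactam: N6 is its ring nitrogen, and the carbonyl beside it carries O3. The atoms to watch are Cu5, C4 and Br1. As the drawing has it, Cu5-C4 and Cu5-Br1 form, and C4-Br1 breaks.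

The drawing leaves some questions open. Do the partners start as separate molecules? The two drawn molecules form a single complex at the start. The aryl halide is not yet bound to Cu5 at the start, and its approach is part of the climb. How far must C4-Br1 stretch before it gives way? C4-Br1 is 1.89 Å before the step, 2.25 Å at the saddle and 2.87 Å after the step. How soon do the new bonds to copper take their final length? Cu5-C4 is 2.06 Å in the transition structure and 1.91 Å after the step. Cu5-Br1 is 2.39 Å at the saddle and 2.30 Å after the step. What happens to the angles around copper? The angle C4-Cu5-Br1 runs from 60° in the transition structure to 86° after the step. The angle N6-Cu5-C4 is 95° in the transition structure and 88° after the step. Does the lactam stay put on the metal? Cu5-N6 is 1.97 Å at the saddle and 1.90 Å after the step. And does the amide hydrogen H2 stay near the lactam oxygen O3 throughout? The distance H2···O3 is 2.0 Å before the step, 2.0 Å in the transition state and 2.7 Å after the step.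

Now for the energies. OrbMol v2 approximates ωB97M-V/def2-TZVPD; a small network trained at this level on similar steps corrected its electronic energies. The complex was taken as a singlet at all three points. Counting starts at the first minimum, with gas-phase electronic energy. The step takes a climb of 26.5 kcal/mol to the saddle point. Just one starting conformer and arrangement of the partners was followed. Counted from the start, the final form is 21.8 kcal/mol higher. That leaves 4.7 kcal/mol for the reverse step. One nitrogen of the chelating ligand is held only loosely by copper once this step has ended.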